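`CC(C)CN=[C:9]=[N:5]C.[O:7]=[CH:8][OH:6]`

Notes to self, groups first. The carbodiimide carries a methyl group on N5 and an isobutyl group on the other nitrogen, and C9 stands between the two nitrogens, double-bonded to each. The second molecule is formic acid: C8 carries one hydrogen, the carbonyl oxygen O7 and the hydroxyl oxygen O6, and H6 sits on O6. As drawn: `CC(C)CN=[C:9]=[N:5]C.[O:7]=[CH:8][OH:6]>>CC(C)C/N=[C:9](/[NH:5]C)[O:7][CH:8]=[O:6]`. As drawn, from left to right, this step is an addition of a carboxylic acid to a carbodiimide over a ring of six, giving the O-acylisourea. Two separate molecules stand on the left and one on the right. New on the product side are N5-H6 and C9-O7; O6-H6 is gone. H6 passes from O6 to N5, which in the product carries the methyl group, the former H6 and C9. N5-C9 drops to a single bond. C9 has two neighbours in the carbodiimide and three in the product: N5, O7 and the nitrogen with the isobutyl group. O7-C8 drops to a single bond, and O7 is the oxygen linking C9 to C8. C8-O6 rises to a double bond, which makes O6 the carbonyl oxygen of a formyl group on O7. The energies are electronic, in the gas phase; the two levels differ in how the energy is computed, not in the structures: the geometries are those of B3LYP-D3(BJ)/def2-SVP; reaction energies are differences between the separate, relaxed molecules of the two sides. This step's reaction energy reads -20.3 kcal/mol at B3LYP-D3(BJ)/def2-SVP and -17.9 kcal/mol at ωB97M-V/def2-TZVP: the reaction energy shifts by +2.4 kcal/mol. For this class (71 counted steps), the median shift is +2.2 kcal/mol and eight of ten fall between +1.9 kcal/mol and +3.1 kcal/mol; this step, not one of those counted, lies inside that span. With a further step of this class in hand, add 2.2 kcal/mol to the value at B3LYP-D3(BJ)/def2-SVP, and the result estimates that step's reaction energy at ωB97M-V/def2-TZVP, usually to within 0.9 kcal/mol (how far that span reaches from its median); that margin is on the change of level alone. Applied to this step, the rule turns -20.3 kcal/mol into -18.1 kcal/mol (plus 2.2 kcal/mol); the value computed at ωB97M-V/def2-TZVP is -17.9 kcal/mol; the two values lie 0.2 kcal/mol apart, inside the margin; the rule aside, 2.4 kcal/mol separates the value at B3LYP-D3(BJ)/def2-SVP from the value at ωB97M-V/def2-TZVP.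

How often such an estimate holds was counted on some computed cases of the class; for further cases it may hold less often.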